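`C[C:2](=[O:7])[N-:5][N+:9]#[C:8]c1ncco1`

At one end of the chain stands the acetyl group, with its methyl on C2 and its oxygen O7; at the other end, C8 carries a five-membered ring of three carbons, one nitrogen and one oxygen, bound through the ring carbon between the two heteroatoms. The reaction as drawn is `C[C:2](=[O:7])[N-:5][N+:9]#[C:8]c1ncco1>>C[c:2]1[o:7][c:8](-c2ncco2)[n:9][n:5]1`.

As drawn, from left to right, this step is a ring closure of an N-acyl nitrile imine to a 1,3,4-oxadiazole.

What is each molecule? The reactant is an open chain. C2 is bound to O7 by a double bond and to N5 by a single bond; N5 bears a formal negative charge and is bound to N9, which bears a formal positive charge; N9 is joined to C8 by a triple bond. The product has no formal charges, and its oxadiazole ring is made up of C2, O7, C8, N9 and N5.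

Which bonds are new, and which are gone? One bond forms, C8-O7, joining the two ends of the chain and closing the ring. No bond breaks. In a drawing of the product with localised bonds, C2-O7 drops to a single bond, N5-C2 rises to a double bond, and C8-N9 is a double bond in place of the triple bond.

What do the atoms of the new bond carry? Neither C8 nor O7 bears a hydrogen.

Each reaction energy is taken between the reactant and the product, each at its lowest located minimum; the comparison is of electronic energies in the gas phase; the two levels differ in how the energy is computed, not in the structures: the geometries are those of B3LYP-D3(BJ)/def2-SVP.

At B3LYP-D3(BJ)/def2-SVP this step's reaction energy is -33.7 kcal/mol; at ωB97M-V/def2-TZVP it is -44.7 kcal/mol; the shift is -11.0 kcal/mol.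

Among the 134 steps counted for this class, the shift has a median of -8.9 kcal/mol, eight of ten from -9.7 kcal/mol to -8.1 kcal/mol; this step is among those counted and lies under that span.

For a further step in this class, take 8.9 kcal/mol off the value at B3LYP-D3(BJ)/def2-SVP, and the result estimates that step's reaction energy at ωB97M-V/def2-TZVP, with a margin of 0.8 kcal/mol, as far as that span reaches from the median; that margin is on the change of level alone.

Applied to this step, the rule turns -33.7 kcal/mol into -42.6 kcal/mol (less 8.9 kcal/mol), against -44.7 kcal/mol at ωB97M-V/def2-TZVP, 2.1 kcal/mol away, outside the margin.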